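`c1ccc([CH:4]=[N+:9]=[N-:8])cc1.CS[C:6]#[C:2]C`

A phenyl ring and one hydrogen sit on C4, the carbon end of the diazo unit, which is joined to N9, while N8 stands bare at the far end. On the alkyne, C6 carries a methylthio group and C2 carries a methyl group. The reaction as drawn is `c1ccc([CH:4]=[N+:9]=[N-:8])cc1.CS[C:6]#[C:2]C>>CS[C:6]1=[C:2](C)[N:8]=[N:9][C@@H:4]1c1ccccc1`.

As drawn, from left to right, this step is a 1,3-dipolar cycloaddition of a diazo compound to an alkyne.

The new bonds are C4-C6 and N8-C2. The product holds a ring of five atoms.

What might the structures alone promise? The forecaster mistakenly reasoned that the methylthio group would push pi density onto C6 and would leave C2 the more electrophilic end, though such a donor in fact makes the far carbon, C2, the nucleophilic end. It reasoned that C4 would be the most nucleophilic end of the dipole. To the forecaster, on that mistaken view of the alkyne, pairing C4 with C6 would be a donor-on-donor match of the less favoured kind. The phenyl group on C4 should stabilize the reactant and should raise the climb a little further. The triple bond would also have to bend. From all this one would expect a barrier above that of an activated alkyne. The forecaster reasoned that trading two pi bonds for two sigma bonds would make the step strongly exothermic. The lost delocalization of the dipole was expected to pull against that.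

How high is the climb? Here the level is ωB97M-V/def2-TZVP//B3LYP-D3(BJ)/def2-SVP in the gas phase, energies are told in electronic energy and a barrier is measured from the separated molecules, save where something else is named. The calculation finds a 15.7 kcal/mol barrier above the separated molecules, in electronic energy at ωB97M-V/def2-TZVP//B3LYP-D3(BJ)/def2-SVP in the gas phase. The blind forecast of 24.0 kcal/mol for the barrier in electronic energy above the separated molecules at ωB97M-V/def2-TZVP//B3LYP-D3(BJ)/def2-SVP in the gas phase came out 8.3 kcal/mol too high.

From where else can the count begin? The reactant end of the path is a minimum of its own, the complex of the two partners. Counted from there, the saddle point carries a 20.3 kcal/mol barrier above the complex of the two partners, in electronic energy at ωB97M-V/def2-TZVP//B3LYP-D3(BJ)/def2-SVP in the gas phase. How far apart do the two zeros lie? Counted from the complex of the two partners the barrier in electronic energy at B3LYP-D3(BJ)/def2-SVP in the gas phase is 6.4 kcal/mol higher than counted from the separated molecules. The depth of the complex is no sharp number here: in a double-zeta basis close partners borrow each other's basis functions, and that lowers both the complex and the transition state by a few kcal/mol against the separated molecules.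

What does the choice of method do to the number?

Keeping the structures of the saddle point and of the minima on both sides as B3LYP-D3(BJ)/def2-SVP gave them, the barrier in electronic energy above the separated molecules in the gas phase is 12.1 kcal/mol at B3LYP-D3(BJ)/def2-SVP, 19.7 kcal/mol at B3LYP/6-31G(d), 14.5 kcal/mol at B3LYP-D3(BJ)/def2-TZVP, 19.0 kcal/mol at ωB97X-D/def2-TZVP and 15.7 kcal/mol at ωB97M-V/def2-TZVP. Taken one at a time, the shifts start with this one: from B3LYP-D3(BJ)/def2-SVP to B3LYP-D3(BJ)/def2-TZVP//B3LYP-D3(BJ)/def2-SVP the barrier, counted from the separated molecules, rises by 2.4 kcal/mol; both barriers are in electronic energy in the gas phase. Then, from B3LYP-D3(BJ)/def2-SVP to ωB97X-D/def2-TZVP//B3LYP-D3(BJ)/def2-SVP the barrier, counted from the separated molecules, rises by 6.9 kcal/mol; both barriers are in electronic energy in the gas phase. Last, from B3LYP-D3(BJ)/def2-SVP to B3LYP/6-31G(d)//B3LYP-D3(BJ)/def2-SVP the barrier, counted from the separated molecules, rises by 7.6 kcal/mol; both barriers are in electronic energy in the gas phase.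

Where does the step lead?

The step has a reaction energy of -54.6 kcal/mol between the separate, relaxed molecules of the two sides, in electronic energy at ωB97M-V/def2-TZVP//B3LYP-D3(BJ)/def2-SVP in the gas phase. The path has a reaction energy of -47.4 kcal/mol between the minima at the two ends of the path, in electronic energy at ωB97M-V/def2-TZVP//B3LYP-D3(BJ)/def2-SVP in the gas phase. The same path has a reaction energy of -42.4 kcal/mol between the minima at the two ends of the path, in electronic energy at B3LYP-D3(BJ)/def2-SVP in the gas phase. The blind forecast of -35.0 kcal/mol for the reaction energy in electronic energy between the separate, relaxed molecules of the two sides at ωB97M-V/def2-TZVP//B3LYP-D3(BJ)/def2-SVP in the gas phase came out 19.6 kcal/mol too high.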